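A cyano group on one carbon and a dimethylamide group on another mark the reacting atoms in the drawing of `C/[N+:1]([CH2-:6])=[CH:4]/C#N.CN(C)C(=O)[CH:2]=[CH2:9]>>CN(C)C(=O)[C@@H:2]1[CH2:6][N:1](C)[C@@H:4](C#N)[CH2:9]1`. As drawn, from left to right, this step is a 1,3-dipolar cycloaddition of an azomethine ylide to an alkene. The ylide, `[CH2-:6]/[N+:1](C)=[CH:4]\C#N`, has N1 at its centre, and N1 bears a methyl group and the formal positive charge. On one side of N1 stands C6, a methylene end with the formal negative charge and only its two hydrogens as further substituents. On the other side stands C4, joined to N1 by a double bond as drawn, with one hydrogen and the cyano group. The alkene, `[CH2:9]=[CH:2]C(=O)N(C)C`, has two reacting carbons: C2 carries one hydrogen and the carbonyl carbon of the dimethylamide group, and C9 is an unsubstituted methylene end. The two ends of the ylide differ, as do the two ends of the alkene, and the drawing pairs them in one particular way. The cyano-bearing C4 meets the unsubstituted C9, and C4-C9 forms. The unsubstituted C6 meets the amide-bearing C2, and C6-C2 forms. These are the two new bonds, and C9-C2 and N1-C4 each drop to a single bond. The product, `CN(C)C(=O)[C@H:2]1[CH2:9][C@H:4](C#N)[N:1](C)[CH2:6]1`, is neutral and holds a new five-membered ring of four carbons and one nitrogen. In that ring, N1 keeps its methyl group, C4 bears the cyano group and C2 the dimethylamide group, while C6 and C9 are ring methylenes. C2 and C4 are drawn as defined stereocentres, and C9 links them on one side of the ring. Gas phase, electronic energies, barriers from the complex of the two partners; the geometries come from B3LYP-D3(BJ)/def2-SVP. Counted from the separated molecules this step's barrier at B3LYP/def2-SVP is 1.1 kcal/mol: the two first bind to a complex 4.4 kcal/mol below them, and it is from that complex that the climb to the saddle point starts; so the barriers here count from it. Keep basis-set superposition in mind: with a double-zeta basis, partners that sit close use each other's basis functions, so the complex and the saddle point both come out a few kcal/mol too low relative to the separated molecules. Between B3LYP/def2-SVP and B3LYP-D3(BJ)/def2-SVP this step's barrier moves by -1.7 kcal/mol: from 5.5 kcal/mol to 3.8 kcal/mol. The 308 steps of its class computed alike show -2.1 kcal/mol in the median for that change, eight of ten between -3.2 kcal/mol and -1.3 kcal/mol: this step lies inside that span. For a next step of this class computed alike: add the class's median to the barrier at B3LYP/def2-SVP and allow for 1.1 kcal/mol: in eight of ten or more of these steps the sum lay that near the barrier at B3LYP-D3(BJ)/def2-SVP. For this step the sum is 3.4 kcal/mol and the barrier at B3LYP-D3(BJ)/def2-SVP 3.8 kcal/mol: 0.4 kcal/mol apart, within the allowance; without the median added the miss is 1.7 kcal/mol; this step is itself among the 308 steps counted.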